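On seeing `[H]/[N:6]=[CH:2]/[C:1](C)(C)[CH2:3][NH:4]N`, the forecaster thought of a fragmentation through a closed loop of reacting atoms. The forecaster reasoned that the chain from N4 through C3, C1 and C2 to N6 would let H4 reach across to the imine nitrogen. It reasoned that the electrons would shift around that loop in one motion. The products as drawn are `C[C:1](C)=[CH:2][NH2:6]` and `N[N:4]=[CH2:3]`. Reading the drawings alone, N6-H4 forms, H4-N4 breaks and C1-C3 breaks. The reacting atoms form a ring of six at the transition state.

What did the forecaster make of the height of the climb? It reasoned that a hydrogen leaving nitrogen should move more easily than one leaving carbon. The forecaster thought the imine nitrogen would take up that hydrogen readily. It reasoned that the amino group on N4 and the two methyl groups on C1 should help the two fragments as they develop. The forecaster argued that the carbon-carbon bond would still have to be given up to a great extent, so the cost should stay considerable. On the geometry, the forecaster pictured the carbon-carbon bond clearly stretched and the hydrogen roughly midway between its two nitrogens. Since both changes should then be partway through, the forecaster concluded that the transition state would be central.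

A sceptic asks what has to be known to test this, and begins with the geometry. How long is the carbon-carbon bond before anything happens? The optimised reactant has a C1-C3 distance of 1.56 Å at the reactant end of the path. At the saddle point the calculation finds a C1-C3 distance of 2.05 Å at the transition state. On that stretch: the forecast of 2.10 Å for C1-C3 is 0.05 Å longer than the calculated value and counts as a hit.

Where is the hydrogen? It starts with an H4-N4 distance of 1.02 Å at the reactant end of the path. The saddle point shows an H4-N4 distance of 1.33 Å at the transition state and an N6-H4 distance of 1.25 Å. The forecast of 1.35 Å for N6-H4 is 0.10 Å longer than the calculated value and counts as a hit. Side by side, N6-H4 at the transition state, 1.25 Å, is shorter than H4-N4, 1.33 Å.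

Lengths alone do not say how far each bond has come, and for that a measure of bonding is needed: the charges are IAO charges and the bond orders are of Wiberg's kind, in the IAO basis, at B3LYP-D3(BJ)/def2-SVP. By that measure N6-H4 has made 53% of its change in bond order at the transition state, and H4-N4 has made 54% of its change in bond order. For the carbon-carbon bond, C1-C3 has made 48% of its change in bond order. Over all three, the three forming and breaking bonds have made 52% of their change in bond order on average. The bonds that only change their order can be asked about too: the saddle point has a C3-N4 bond order of 1.38, a C1-C2 bond order of 1.31 and an N6-C2 bond order of 1.47. As to the course of the reaction, the path has a single stage. Regarding the place of the saddle point along it, the blind forecast that the transition state would be central holds: the transition state is central.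

Does charge pile up anywhere on the way? For the moving hydrogen the computed values are a charge of 0.22 e on H4 at the reactant end of the path and a charge of 0.24 e on H4 at the transition state. The carbon bearing the methyl groups carries a charge of 0.01 e on C1 at the reactant end of the path and a charge of -0.02 e on C1 at the transition state.

Only the energies remain, and they need a convention: what follows is electronic energy at M06-2X/def2-TZVP on geometries from B3LYP-D3(BJ)/def2-SVP in the gas phase wherever nothing else is named, with each barrier counted from the minimum at the reactant end of the path. What do the two fragments cost against the starting molecule? The computed answer is a 10.2 kcal/mol reaction energy in electronic energy between the minima at the two ends of the path at M06-2X/def2-TZVP//B3LYP-D3(BJ)/def2-SVP in the gas phase. How high is the climb, and how much does the answer depend on the method? One method yields a barrier of 34.9 kcal/mol in electronic energy above the minimum at the reactant end of the path at B3LYP-D3(BJ)/def2-SVP in the gas phase. A second yields a barrier of 42.7 kcal/mol in electronic energy above the minimum at the reactant end of the path at ωB97M-V/def2-TZVP//B3LYP-D3(BJ)/def2-SVP in the gas phase. The third yields a barrier of 41.2 kcal/mol in electronic energy above the minimum at the reactant end of the path at M06-2X/def2-TZVP//B3LYP-D3(BJ)/def2-SVP in the gas phase. Set against this, the blind forecast of 38.0 kcal/mol for the barrier in electronic energy above the minimum at the reactant end of the path at M06-2X/def2-TZVP//B3LYP-D3(BJ)/def2-SVP in the gas phase lies 3.2 kcal/mol under the calculated value.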